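`COC(=O)[C:6](/[CH:1]=[N:8]/C[Si](C)(C)C)=[N+:2]=[N-:7]`

Which of N8-N7, N8-C1, C1-C6 and N2-N7 have to be made or broken in `COC(=O)[C:6](/[CH:1]=[N:8]/C[Si](C)(C)C)=[N+:2]=[N-:7]>>COC(=O)[c:6]1[cH:1][n:8](C[Si](C)(C)C)[n:7][n:2]1`? The step drawn here, read from left to right, is a ring closure of an alpha-diazoimine to a 1,2,3-triazole.

What does the reactant hold at these atoms? It is one open chain. C6 carries the methyl ester group, C1 and the diazo group, which is attached through N2. C1 bears one hydrogen and is doubly bonded to N8, and N8 carries the trimethylsilylmethyl group. In the diazo group, N2 bears the formal positive charge and N7, at the end of the chain, bears the formal negative charge.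

Which bond is made? N8 and N7 have no bond to each other in the reactant. The chain from N7 through N2, C6 and C1 to N8 closes on itself, and N8-N7 forms. It is the one new bond of the step, and it joins the end nitrogen of the diazo group to the imine nitrogen. The drawing shows no bond that breaks.

What becomes of the other bonds? N8-C1 drops to a single bond. C1-C6 rises to a double bond, and C6-N2 drops to a single bond. N2-N7 remains a link between the same two nitrogens, and the formal charges on N2 and N7 are gone.

What is new in the product? The chain has become a five-membered ring of two carbons and three nitrogens. N8 now bears the ring bond to N7 beside its trimethylsilylmethyl group, C6 keeps the methyl ester group, and C1 keeps its hydrogen.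

Geometries from B3LYP-D3(BJ)/def2-SVP; on them electronic energies in the gas phase, barriers from the reactant at its lowest located minimum. 7.7 kcal/mol at B3LYP/def2-SVP, 6.8 kcal/mol at B3LYP-D3(BJ)/def2-SVP: this step's barrier moves by -0.9 kcal/mol between the two. In its class, 64 steps computed alike, the same change comes to -0.6 kcal/mol in the median and to between -1.0 kcal/mol and +0.2 kcal/mol in eight of ten: this step lies inside that span. The barrier at B3LYP/def2-SVP with the class's median added came within 0.8 kcal/mol of the barrier at B3LYP-D3(BJ)/def2-SVP in eight of ten or more of these steps: allow for as much on a next step of the class. For this step too the sum came within the allowance: 7.1 kcal/mol, 0.3 kcal/mol from its barrier at B3LYP-D3(BJ)/def2-SVP.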